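Two oxygen-bearing rings flank the reacting atoms in `C1COC([C:3]#[CH:1])O1.C1CO[BH:7]O1>>C1COC(/[CH:3]=[CH:1]/[B:7]2OCCO2)O1`. Partner A is `[CH:1]#[C:3]C1OCCO1`, which bears C1 and C3, and partner B is `[BH:7]1OCCO1`, which bears H7 and B7. Each partner holds a five-membered ring with two oxygen atoms. On the alkyne side, C1 is the terminal carbon and bears its own hydrogen, whereas C3 bears a ring carbon that stands between two oxygens. On the other side, B7 bears H7 and two ring oxygens.

As drawn, from left to right, this step is a hydroboration of an alkyne by a free monomeric borane, boron and hydrogen adding to one side over four centres.

Two bonds form, C1-B7 and C3-H7, and one breaks, B7-H7. C1-C3 is drawn triple on the left and double on the right. Three questions are open. Which of the two new bonds has come further at the saddle point, how much of B7-H7 is gone there, and where between the two ends does this structure lie?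

The optimised saddle point has lengths of 1.78 Å for C1-B7 and 1.69 Å for C3-H7 and 1.27 Å for B7-H7 at the transition state. For the progress of each bond, a definition is needed: by bond order is meant the Wiberg bond order in the IAO basis, by charge the IAO charge, at B3LYP-D3(BJ)/def2-SVP. In the calculation, C1-B7 stands at 51% of its change in bond order at the transition state, and C3-H7 stands at 17% of its change in bond order. For the bond that breaks, B7-H7 stands at 31% of its change in bond order. Comparing the two new bonds, C1-B7 is further along than C3-H7 at the transition state; the bond order of C1-B7 at the transition state, 0.52, is larger than that of C3-H7, 0.16. As for the position of the structure, on average the three forming and breaking bonds stand at 33% of their change in bond order at the transition state, and the saddle point is early.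

What happens to the charge on the two atoms that exchange H7? The carbon goes from -0.05 e on C3 at the reactant end of the path to 0.06 e on C3 at the transition state. The boron goes from 0.37 e on B7 at the reactant end of the path to 0.33 e on B7 at the transition state.

Does the motion across the saddle point belong mainly to one bond? The structure has a single imaginary frequency of 633i cm-1, and of the stretching of the three forming and breaking bonds in the imaginary mode, C3-H7 makes up 79%. Is there any intermediate stop on the way? Here the path has a single stage.

How high is the crossing, and where does the step end? Unless something else is named, barriers are counted from the complex of the two partners and given in electronic energy with zero-point energy, in the gas phase, at ωB97M-V/def2-TZVP//B3LYP-D3(BJ)/def2-SVP. The climb comes out as a barrier of 36.5 kcal/mol in electronic energy with zero-point energy above the complex of the two partners at ωB97M-V/def2-TZVP//B3LYP-D3(BJ)/def2-SVP in the gas phase. The step closes with a reaction energy of -45.0 kcal/mol in electronic energy with zero-point energy between the minima at the two ends of the path at ωB97M-V/def2-TZVP//B3LYP-D3(BJ)/def2-SVP in the gas phase.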